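Two bonds have to be broken in `C/C(C(F)F)=[C:7]1/[CH2:9][C:3](=O)[O:1]1>>CC(C(F)F)=[C:7]=[CH2:9].O=[C:3]=[O:1]`, namely C9-C3 and O1-C7. C9-C7 rises to a double bond, and C3-O1 rises to a double bond. No pair of separate atoms has to be joined.

The reactant `C/C(=[C:7]1/[CH2:9][C:3](=O)[O:1]1)C(F)F` holds a four-membered ring. Its ring atoms are C7, C9, C3 and O1. C9 is the ring methylene, C3 carries the carbonyl oxygen, and O1 bridges C3 and C7. Outside the ring, C7 is double-bonded to a carbon that bears a methyl group and a difluoromethyl group. The two bonds to be broken are opposite edges of the ring. One fragment keeps C7 and C9, the other keeps C3 and O1. The two fragments are `[CH2:9]=[C:7]=C(C)C(F)F`, where C7 is the central carbon of the allene and C9 its methylene end, and `O=[C:3]=[O:1]`, where C3 holds O1 and the former carbonyl oxygen. The methyl group and the difluoromethyl group stay on their carbon, which remains double-bonded to C7. The step drawn here, read from left to right, is a loss of carbon dioxide from a 4-alkylidene beta-lactone to an allene.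

The path itself needs two conventions. What follows is electronic energy at B3LYP-D3(BJ)/def2-SVP in the gas phase wherever nothing else is named, with each barrier counted from the minimum at the reactant end of the path. By bond order is meant the Wiberg bond order in the IAO basis, by charge the IAO charge.

Attention goes to the two ring bonds C9-C3 and O1-C7, the ones that have to be broken. At 23% of the stretch of the path in which the bonds change the electronic energy at B3LYP-D3(BJ)/def2-SVP in the gas phase is 28.1 kcal/mol above the minimum at the reactant end of the path, with C9-C3 at 1.56 Å (bond order 0.89), O1-C7 at 1.82 Å (0.72).

Do the two ring bonds change together or one after the other? Along the path O1-C7 changes before C9-C3. How far along the stretch is each of them half changed? O1-C7 is half changed at 42% of the stretch of the path in which the bonds change, and C9-C3 is half changed at 62% of that stretch. The path runs in one stage.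

Where does the transition state lie? The transition state lies at 58% of the stretch of the path in which the bonds change. How high is that saddle point? The calculation gives a 49.6 kcal/mol barrier in electronic energy above the minimum at the reactant end of the path at B3LYP-D3(BJ)/def2-SVP in the gas phase. Beside it stands a 53.7 kcal/mol barrier in electronic energy above the minimum at the reactant end of the path at ωB97M-V/def2-TZVP//B3LYP-D3(BJ)/def2-SVP in the gas phase. Which of the two ring bonds is further along at that saddle point? At the transition state, O1-C7 is further along than C9-C3. And how far have the two changed there in bond order? The two breaking bonds have made 61% of their change in bond order at the transition state, on average: by that measure (under 40% early, over 60% late) it is late; where it lies on the way, in per cent of the stretch, is another measure.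

C9, C3, O1 and C7 are the atoms to look at next. At 100% of the stretch of the path in which the bonds change the electronic energy at B3LYP-D3(BJ)/def2-SVP in the gas phase is 23.7 kcal/mol above the minimum at the reactant end of the path, with C9-C3 at 2.25 Å (bond order 0.08), O1-C7 at 2.40 Å (0.02). At 100% of that stretch the path is not yet at its end: the energy there lies 24.8 kcal/mol above the minimum at the product end of the path. The step has a reaction energy in electronic energy between the minima at the two ends of the path at B3LYP-D3(BJ)/def2-SVP in the gas phase that comes to -1.1 kcal/mol.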